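`C[C:7]1=[CH:8][C:5](=O)[C@@:9]1(C)CC#N`

Right, the drawing comes first. C5 is the carbonyl carbon of a four-membered ring, bonded to C8 and C9. C8 carries one hydrogen and is doubly bonded to C7. C7 carries a methyl group. C9 closes the ring and carries two groups of its own: a methyl group and a methylene bearing the cyano group.

Here is the whole step as drawn: `C[C:7]1=[CH:8][C:5](=O)[C@@:9]1(C)CC#N>>C/[C:7]([CH:8]=[C:5]=O)=[C:9](\C)CC#N`.

I read the changes off the two sides. C5-C9 breaks, so the ring is lost. C5-C8 rises to a double bond, and C5 keeps its oxygen. C7-C9 rises to a double bond. C8-C7 drops to a single bond. C9 keeps both of its groups.

As drawn, from left to right, this step is an electrocyclic ring opening of a cyclobutenone to a vinylketene.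

The saddle point and the minima on both sides were optimised at B3LYP-D3(BJ)/def2-SVP in the gas phase. Every other level here is a single point on those geometries. I have three questions. How high is the barrier at each level? On which side of zero does the reaction energy land at each level? How far does each barrier stand from the one at the geometry's own level?

I need an energy now. The level is B3LYP-D3(BJ)/def2-SVP in the gas phase and the energies are given in electronic energy, unless something else is named; a barrier is counted from the reactant at its lowest located minimum.

I begin with the geometry's own level, where the step costs a barrier in electronic energy above the reactant at its lowest located minimum at B3LYP-D3(BJ)/def2-SVP in the gas phase that comes to 29.1 kcal/mol. Now the single points, one name at a time. I write down a barrier in electronic energy above the reactant at its lowest located minimum at B3LYP/def2-SVP//B3LYP-D3(BJ)/def2-SVP in the gas phase that comes to 29.6 kcal/mol. Then I note a barrier in electronic energy above the reactant at its lowest located minimum at B3LYP-D3(BJ)/def2-TZVP//B3LYP-D3(BJ)/def2-SVP in the gas phase that comes to 27.8 kcal/mol. The next name brings a barrier in electronic energy above the reactant at its lowest located minimum at M06-2X/6-31G(d)//B3LYP-D3(BJ)/def2-SVP in the gas phase that comes to 32.9 kcal/mol. The last barrier on my list is a barrier in electronic energy above the reactant at its lowest located minimum at ωB97X-D/def2-TZVP//B3LYP-D3(BJ)/def2-SVP in the gas phase that comes to 33.3 kcal/mol.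

Now the second question, in the same order. The two sides stand apart by a reaction energy of 0.6 kcal/mol in electronic energy between the separate, relaxed molecules of the two sides at B3LYP-D3(BJ)/def2-SVP in the gas phase. I write next to it a reaction energy of -0.1 kcal/mol in electronic energy between the separate, relaxed molecules of the two sides at B3LYP/def2-SVP//B3LYP-D3(BJ)/def2-SVP in the gas phase. Then comes a reaction energy of -1.8 kcal/mol in electronic energy between the separate, relaxed molecules of the two sides at B3LYP-D3(BJ)/def2-TZVP//B3LYP-D3(BJ)/def2-SVP in the gas phase. The next name brings a reaction energy of 2.9 kcal/mol in electronic energy between the separate, relaxed molecules of the two sides at M06-2X/6-31G(d)//B3LYP-D3(BJ)/def2-SVP in the gas phase. I close this list with a reaction energy of 3.1 kcal/mol in electronic energy between the separate, relaxed molecules of the two sides at ωB97X-D/def2-TZVP//B3LYP-D3(BJ)/def2-SVP in the gas phase.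

That leaves the third question, and I keep the same order once more. To begin, in electronic energy in the gas phase, the change from B3LYP-D3(BJ)/def2-SVP to B3LYP/def2-SVP//B3LYP-D3(BJ)/def2-SVP moves the barrier, counted from the reactant at its lowest located minimum, by 0.5 kcal/mol, which counts as about the same. Next, in electronic energy in the gas phase, the change from B3LYP-D3(BJ)/def2-SVP to B3LYP-D3(BJ)/def2-TZVP//B3LYP-D3(BJ)/def2-SVP lowers the barrier, counted from the reactant at its lowest located minimum, by 1.3 kcal/mol. Then, in electronic energy in the gas phase, the change from B3LYP-D3(BJ)/def2-SVP to M06-2X/6-31G(d)//B3LYP-D3(BJ)/def2-SVP raises the barrier, counted from the reactant at its lowest located minimum, by 3.8 kcal/mol. Finally, in electronic energy in the gas phase, the change from B3LYP-D3(BJ)/def2-SVP to ωB97X-D/def2-TZVP//B3LYP-D3(BJ)/def2-SVP raises the barrier, counted from the reactant at its lowest located minimum, by 4.2 kcal/mol.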